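`N#Cc1ccc([C:1](c2ccc(C#N)cc2)=[O+:2][O-:6])cc1.[OH2:9]>>N#Cc1ccc([C:1](c2ccc(C#N)cc2)([O:2][OH:6])[OH:9])cc1`

`FC(F)(F)[C:1](C(F)(F)F)=[O+:2][O-:6].[OH2:9]>>FC(F)(F)[C:1](C(F)(F)F)([O:2][OH:6])[OH:9]`

Taken from left to right as drawn, the one reaction is an addition of the O-H bond of a single water or alcohol molecule across a carbonyl oxide, computed in the gas phase and so is the other.

One thing separates the two drawings: the group carried on C1. In the 4-cyanophenyl member, C1 bears two 4-cyanophenyl rings, each a ring of six carbons with a cyano group para to the point of attachment. In the trifluoromethyl member, C1 bears two trifluoromethyl groups, each a carbon with three fluorines.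

The left-hand side of each reaction holds two separate molecules. One is a carbonyl oxide: C1 is double-bonded to O2, O2 has a positive formal charge, and O2 is joined to O6, which has a negative formal charge. The other is one water molecule, in which O9 carries H9 and another hydrogen. The right-hand side of each reaction holds one neutral molecule, in which C1 carries a hydroxyl group through O9 and a hydroperoxy group through O2, with the former H9 now on O6.

Two bonds form: C1-O9 and O6-H9. O9-H9 breaks, and C1-O2 drops to a single bond. The formal charges on O2 and O6 are gone.

The changed group sits directly on C1, an atom whose bonds change, on both sides. On the left, the two groups share C1 with O2; on the right, they share it with O2 and O9. In the 4-cyanophenyl member, the cyano groups stand further off, at the far end of each ring.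

Lower means further towards the negative; at 1.0 kcal/mol or less apart, two reaction energies are too close to call; at neither level is a structure relaxed again: reactants and products stand as optimised at B3LYP-D3(BJ)/def2-SVP; neither the kind of energy nor the medium changes: each number is an electronic reaction energy in the gas phase; for both members the reaction energy is taken between the separate, relaxed molecules of the two sides, right-hand side less left-hand side.

At B3LYP-D3(BJ)/def2-SVP, -42.7 kcal/mol is computed as the reaction energy of the 4-cyanophenyl member, -60.9 kcal/mol as that of the trifluoromethyl member, so that the trifluoromethyl member lies 18.2 kcal/mol lower.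

At ωB97M-V/def2-TZVP the reaction energy of the 4-cyanophenyl member is -45.7 kcal/mol and that of the trifluoromethyl member -61.5 kcal/mol: a difference of 15.8 kcal/mol, and the trifluoromethyl member lies lower.

The difference, the trifluoromethyl member's reaction energy less the 4-cyanophenyl member's, is what a formal exchange would cost or give: the trifluoromethyl member's reaction forwards together with the 4-cyanophenyl member's backwards.

From B3LYP-D3(BJ)/def2-SVP to ωB97M-V/def2-TZVP, -3.0 kcal/mol is the shift of the 4-cyanophenyl member's reaction energy and -0.6 kcal/mol that of the trifluoromethyl member's; the difference reads -18.2 kcal/mol at B3LYP-D3(BJ)/def2-SVP and -15.8 kcal/mol at ωB97M-V/def2-TZVP and so changes by 2.4 kcal/mol.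

For this class the count runs over 132 pairs, which draw on 95 reactions: a pair's difference changes by a median of 1.2 kcal/mol, against 1.4 kcal/mol for a reaction energy alone, both as sizes; in eight pairs out of ten the change is 1.9 kcal/mol or less; for the 87 pairs that can be ranked at B3LYP-D3(BJ)/def2-SVP, the ranking at ωB97M-V/def2-TZVP is the same in 73, reversed in 1 and too close to call in 13; this pair is part of that count.

On a further pair from this class, take the difference at ωB97M-V/def2-TZVP to be its value at B3LYP-D3(BJ)/def2-SVP: within 1.9 kcal/mol of that value eight times out of ten; the ranking is kept in 73 of 87 ranked pairs; one reaction energy alone shifts by 1.4 kcal/mol in the median, more than the 1.2 kcal/mol of a difference but short of double; the accuracy of either level is not what these counts test.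

In this pair the difference changes by 2.4 kcal/mol, outside the rule's 1.9 kcal/mol; and the trifluoromethyl member keeps the lower reaction energy from B3LYP-D3(BJ)/def2-SVP to ωB97M-V/def2-TZVP.

How often such an estimate holds was counted on some computed cases of the class; for further cases it may hold less often.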